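`COC(=O)[C:3]1=[C:8](Cl)[CH2:9][C:5](=O)[O:4][CH2:6]1`

The ring of the reactant holds six atoms: C3, C8, C9, C5, O4 and C6. C3 carries the ester group and C8 carries chlorine, and these two atoms share the ring's carbon-carbon double bond. C9 is a methylene group that links C8 to the ring carbonyl carbon C5. C6 is a second methylene group, and it links C3 to the ring oxygen O4, which is bonded to C5. The step as drawn is `COC(=O)[C:3]1=[C:8](Cl)[CH2:9][C:5](=O)[O:4][CH2:6]1>>COC(=O)[C:3]([C:8](Cl)=[CH2:9])=[CH2:6].O=[C:5]=[O:4]`. The step drawn here, read from left to right, is a retro-hetero-Diels-Alder loss of carbon dioxide from a 3,6-dihydro-2-pyranone to a diene.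

Two bonds break, C9-C5 and C6-O4, and the ring opens at both places. C9-C8 rises to a double bond, C3-C6 rises to a double bond, and O4-C5 rises to a double bond, while C8-C3 drops to a single bond. The two methylene carbons, C6 and C9, end as the terminal carbons of the diene, which keeps the ester group on C3 and chlorine on C8. C5 and O4 leave as part of carbon dioxide.

The saddle point and the minima on both sides were optimised at B3LYP-D3(BJ)/def2-SVP. The levels B3LYP-D3(BJ)/def2-TZVP and M06-2X/6-311+G(d,p) are single points on those geometries. How high is the barrier to this ring opening at each level? How far apart do the levels place it? And where do the two sides of the reaction lie relative to each other?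

What follows is electronic energy at B3LYP-D3(BJ)/def2-SVP in the gas phase wherever nothing else is named, with each barrier counted from the reactant at its lowest located minimum. The ring opening has a barrier in electronic energy above the reactant at its lowest located minimum at B3LYP-D3(BJ)/def2-SVP in the gas phase that comes to 41.1 kcal/mol. The same saddle point and reactant minimum then carry a barrier in electronic energy above the reactant at its lowest located minimum at B3LYP-D3(BJ)/def2-TZVP//B3LYP-D3(BJ)/def2-SVP in the gas phase that comes to 38.0 kcal/mol. Next comes a barrier in electronic energy above the reactant at its lowest located minimum at M06-2X/6-311+G(d,p)//B3LYP-D3(BJ)/def2-SVP in the gas phase that comes to 46.6 kcal/mol.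

Now the two sides of the step: the ring on the left, the diene and carbon dioxide on the right. The exchange of one molecule for two has a reaction energy in electronic energy between the separate, relaxed molecules of the two sides at B3LYP-D3(BJ)/def2-SVP in the gas phase that comes to 2.8 kcal/mol. Next stands a reaction energy in electronic energy between the separate, relaxed molecules of the two sides at B3LYP-D3(BJ)/def2-TZVP//B3LYP-D3(BJ)/def2-SVP in the gas phase that comes to -2.8 kcal/mol. The third entry is a reaction energy in electronic energy between the separate, relaxed molecules of the two sides at M06-2X/6-311+G(d,p)//B3LYP-D3(BJ)/def2-SVP in the gas phase that comes to 1.9 kcal/mol.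

Each single-point barrier can now be set beside the barrier at the level that supplied the geometries. In the pair taken up here, the basis set is the one thing that differs. Going from B3LYP-D3(BJ)/def2-SVP to B3LYP-D3(BJ)/def2-TZVP//B3LYP-D3(BJ)/def2-SVP, in electronic energy in the gas phase, lowers the barrier, counted from the reactant at its lowest located minimum, by 3.1 kcal/mol. The last pair differs in both functional and basis set. Going from B3LYP-D3(BJ)/def2-SVP to M06-2X/6-311+G(d,p)//B3LYP-D3(BJ)/def2-SVP, in electronic energy in the gas phase, raises the barrier, counted from the reactant at its lowest located minimum, by 5.4 kcal/mol.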